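Both reactants are built on a four-membered ring that holds a ketone and one carbon-carbon double bond: `CO[C@@:3]1(CC#N)[CH:9]=[CH:1][C:6]1=O` for the cyanomethyl member and `CO[C@@:3]1(C2CC2)[CH:9]=[CH:1][C:6]1=O` for the cyclopropyl member. C6 is the ketone carbon, C1 and C9 share the double bond, and C3 is the saturated corner between C9 and C6. C3 bears a methoxy group in both members, and beside it the one group that differs. In the cyanomethyl member a methylene links that position to a cyano group. The cyclopropyl member has a three-membered carbon ring there. The step is `CO[C@@:3]1(CC#N)[CH:9]=[CH:1][C:6]1=O>>CO/[C:3](CC#N)=[CH:9]\[CH:1]=[C:6]=O`, and the cyclopropyl member undergoes the same change of bonds. C6-C3 breaks, C6-C1 gains double-bond character, C9-C3 rises to a double bond and C1-C9 drops to a single bond. The varied group stands directly on C3, one end of the breaking bond.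

The forecaster reasoned that the breaking bond would be polarized toward C6. It reasoned that C3 would acquire partial cationic and radical character. A cyclopropyl group was thought to act as a mild donor through its bent ring bonds. The forecaster expected it to stabilize C3 in that state and to stabilize the conjugated product alkene as well. A cyanomethyl group was thought to offer no such conjugation. Its cyano group would be insulated by the methylene and would act by induction alone, pulling density away from C3. The forecaster concluded that the cyclopropyl member would have the lower barrier, and that the gap would be that of a secondary electronic effect.

What follows is electronic energy at ωB97M-V/def2-TZVP on geometries from B3LYP-D3(BJ)/def2-SVP in the gas phase wherever nothing else is named, with each barrier counted from the reactant at its lowest located minimum. The blind forecast that the cyclopropyl member would have the lower barrier holds: the barrier in electronic energy above the reactant at its lowest located minimum at ωB97M-V/def2-TZVP//B3LYP-D3(BJ)/def2-SVP in the gas phase for the cyanomethyl member, 36.3 kcal/mol, is higher than that for the cyclopropyl member, 35.1 kcal/mol. As to the size of the gap, the blind forecast of 1.5 kcal/mol for the gap by which the cyclopropyl member would lie below the other, both barriers taken in electronic energy above the reactant at its lowest located minimum at ωB97M-V/def2-TZVP//B3LYP-D3(BJ)/def2-SVP in the gas phase, came out 0.3 kcal/mol too large, which counts as a hit. Between the two groups on C3, the barrier in electronic energy above the reactant at its lowest located minimum at ωB97M-V/def2-TZVP//B3LYP-D3(BJ)/def2-SVP in the gas phase of the cyanomethyl member lies 1.2 kcal/mol above that of the cyclopropyl member.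

The transition state of each member comes next, with C6 and C3 at the two ends of the breaking bond. By bond order is meant the Wiberg bond order in the IAO basis, by charge the IAO charge, at B3LYP-D3(BJ)/def2-SVP. The two members are about the same in the charge on C6 and the charge on C3, all at the transition state. Along the path, the transition state is central in both members. Where the step ends, in the open chains `CO/C(=C\C=C=O)CC#N` and `CO/C(=C\C=C=O)C1CC1`, the reaction energy in electronic energy between the separate, relaxed molecules of the two sides at ωB97M-V/def2-TZVP//B3LYP-D3(BJ)/def2-SVP in the gas phase for the cyclopropyl member, -6.1 kcal/mol, is lower than that for the cyanomethyl member, -4.8 kcal/mol. For comparison, the barrier in electronic energy above the reactant at its lowest located minimum at B3LYP-D3(BJ)/def2-SVP in the gas phase for the cyclopropyl member, 30.0 kcal/mol, is lower than that for the cyanomethyl member, 31.5 kcal/mol.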